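Start with the structures as drawn: `Cl[c:6]1nc[cH:1][n:2][n:8]1.COc1ccccc1C[C:7]#[CH:5]>>COc1ccccc1C[c:7]1[c:6](Cl)nc[cH:1][cH:5]1.[N:2]#[N:8]`.

The first molecule has a six-membered ring with three nitrogen atoms. C6 carries the chlorine and has N8 as a neighbour. C1 carries a hydrogen and has N2 as a neighbour, and N2 and N8 are bonded to each other. In the alkyne, C5 is the terminal carbon with its hydrogen, and C7 carries a methylene group that leads on to a benzene ring with a methoxy group beside the point of attachment.

Which bonds change as drawn? C6-C7 forms, C1-C5 forms, C6-N8 breaks and N2-C1 breaks. N2 and N8 go off as dinitrogen.

As drawn, from left to right, this step is a Diels-Alder reaction of a triazine or pyridazine with an alkyne in which dinitrogen leaves in the same kinetic step. From the saddle point the path followed at this level leads down to the aromatic ring and dinitrogen and passes the bicyclic adduct's geometry without stopping at a minimum.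

How high is the saddle point, then, and what does that height depend on? For what comes, unless something else is named, an energy here is an electronic energy at ωB97M-V/def2-TZVP on geometries from B3LYP-D3(BJ)/def2-SVP in the gas phase and a barrier is counted from the separated molecules. On that footing the calculation arrives at a barrier of 22.6 kcal/mol in electronic energy above the separated molecules at ωB97M-V/def2-TZVP//B3LYP-D3(BJ)/def2-SVP in the gas phase.

What happens when the vibrations enter? Zero-point energy brings a barrier of 23.2 kcal/mol in electronic energy with zero-point energy above the separated molecules at ωB97M-V/def2-TZVP//B3LYP-D3(BJ)/def2-SVP in the gas phase. Enthalpy stands at a barrier of 22.8 kcal/mol in enthalpy above the separated molecules at ωB97M-V/def2-TZVP//B3LYP-D3(BJ)/def2-SVP in the gas phase.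

And free energy? The free energy of activation is the free energy of the saddle point minus that of the starting state. The harmonic treatment comes first, with a barrier of 36.6 kcal/mol in free energy (harmonic, 1 atm) above the separated molecules at ωB97M-V/def2-TZVP//B3LYP-D3(BJ)/def2-SVP in the gas phase. With the low modes treated differently, the figure is a barrier of 37.6 kcal/mol in free energy (low modes after Grimme, 1 atm) above the separated molecules at ωB97M-V/def2-TZVP//B3LYP-D3(BJ)/def2-SVP in the gas phase.

Does the standard state matter? The change of standard state leads to a barrier of 34.7 kcal/mol in free energy (harmonic, 1 M) above the separated molecules at ωB97M-V/def2-TZVP//B3LYP-D3(BJ)/def2-SVP in the gas phase. The same change with the other treatment of the low modes gives a barrier of 35.7 kcal/mol in free energy (low modes after Grimme, 1 M) above the separated molecules at ωB97M-V/def2-TZVP//B3LYP-D3(BJ)/def2-SVP in the gas phase.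

From where is the climb counted? Everything so far starts from the separated molecules. The two partners also form a complex, and that is a starting point of its own. Counted from there, the calculation shows a barrier of 28.5 kcal/mol in electronic energy above the complex of the two partners at ωB97M-V/def2-TZVP//B3LYP-D3(BJ)/def2-SVP in the gas phase. The free-energy counterpart is a barrier of 30.8 kcal/mol in free energy (harmonic, 1 M) above the complex of the two partners at ωB97M-V/def2-TZVP//B3LYP-D3(BJ)/def2-SVP in the gas phase.

How far apart do the two zeros lie? Counted from the complex of the two partners the barrier in electronic energy at B3LYP-D3(BJ)/def2-SVP in the gas phase is 8.4 kcal/mol higher than counted from the separated molecules. The depth of the complex is no sharp number here: in a double-zeta basis close partners borrow each other's basis functions, and that lowers both the complex and the transition state by a few kcal/mol against the separated molecules.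

Where does the step lead?

The step has a reaction energy of -99.6 kcal/mol in electronic energy between the minima at the two ends of the path at B3LYP-D3(BJ)/def2-SVP in the gas phase.

The path shows a reaction energy of -102.2 kcal/mol in electronic energy between the minima at the two ends of the path at ωB97M-V/def2-TZVP//B3LYP-D3(BJ)/def2-SVP in the gas phase.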